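Start with what you can read off the drawing, `CC(=O)[CH:4]=[N+:8]=[N-:5].COC[CH:6]=[CH2:1]>>COC[C@@H:6]1[C@H:4](C(C)=O)[N:8]=[N:5][CH2:1]1`, and look at the groups on the reacting atoms. The step drawn here, read from left to right, is a 1,3-dipolar cycloaddition of a diazo compound to an alkene. On the diazo compound, `CC(=O)[CH:4]=[N+:8]=[N-:5]`, C4 carries an acetyl group and one hydrogen. N8 is the central nitrogen, with a formal positive charge, and N5 is the terminal nitrogen, with a formal negative charge. Now the alkene, `COC[CH:6]=[CH2:1]`: which end is which? C6 carries a methoxymethyl group and one hydrogen, and C1 is the methylene end, with two hydrogens. And the other side of the arrow? The product, `COC[C@@H:6]1[C@H:4](C(C)=O)[N:8]=[N:5][CH2:1]1`, is one neutral molecule with a ring of five atoms, in the order C4, N8, N5, C1, C6. Which bonds are new? Two bonds form: C4-C6 joins the carbon bearing the acetyl group to the carbon bearing the methoxymethyl group, and N5-C1 joins the terminal nitrogen to the methylene end. What about the double bonds at the reacting carbons? C4-N8 drops to a single bond, and C6-C1 drops to a single bond. You will also see that the formal charges on N8 and N5 are gone from the drawing, and that C4 and C6 are both drawn as stereocentres. Both levels are run on one set of geometries, from B3LYP-D3(BJ)/def2-SVP; reaction energies are differences between the separate, relaxed molecules of the two sides; all energies are electronic energies in the gas phase. The reaction energy of this step is -21.8 kcal/mol at B3LYP/def2-SVP, -30.2 kcal/mol at B3LYP-D3(BJ)/def2-SVP; the shift is -8.4 kcal/mol. In this class, with 719 steps counted, the median shift is -7.8 kcal/mol, with eight of ten between -9.7 kcal/mol and -6.3 kcal/mol; among those counted, this step lies inside that span. On a further step of the class, the reaction energy at B3LYP-D3(BJ)/def2-SVP is estimated as the one at B3LYP/def2-SVP less 7.8 kcal/mol, with a margin of 1.9 kcal/mol, as far as that span reaches from the median; such a margin covers the move from one level to the other and says nothing of the error left at the second. This step by the rule: -21.8 kcal/mol less 7.8 kcal/mol comes to -29.6 kcal/mol, against -30.2 kcal/mol at B3LYP-D3(BJ)/def2-SVP, a gap of 0.6 kcal/mol, inside the margin.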